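Start with what you can read off the drawing: `O=S(=O)(c1ccccc1)[N:7]=[N+:8]=[N-:9].C/[CH:5]=[CH:3]\[N+](=O)[O-]>>C[C@H:5]1[N:9]=[N:8][N:7](S(=O)(=O)c2ccccc2)[C@H:3]1[N+](=O)[O-]`. Which groups sit on the atoms that react? N7 carries the phenylsulfonyl group, C3 the nitro group and C5 a methyl group, while N9 is the bare end of the azide, joined to N7 through N8. Two bonds form, N7-C3 and N9-C5. C3-C5 drops to a single bond, and so does N7-N8. The product carries a five-membered ring of C3, C5, N9, N8 and N7.

The step drawn here, read from left to right, is a 1,3-dipolar cycloaddition of an azide to an alkene.

What would you make of these groups with no calculation at hand? A blind forecast was made from the structures alone. The forecaster reasoned that the sulfonyl group drew electron density out of the azide. The forecaster argued that the nitro group did the same to the alkene. Both partners would then be electron-poor, and the orbital match should be less than ideal. The forecaster expected the strong polarisation from the nitro group to ease the barrier. And where should the step end? The forecaster expected a strongly downhill reaction because two pi bonds would become two sigma bonds and the energy-rich azide unit would disappear. It thought that the lost conjugation between alkene and nitro group would take back only a part of that gain.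

Now fix the convention: barriers are counted from the separated molecules; unless something else is named they are given in electronic energy, in the gas phase, at ωB97M-V/def2-TZVP//B3LYP-D3(BJ)/def2-SVP. How high is the step? The calculation gives it a barrier in electronic energy above the separated molecules at ωB97M-V/def2-TZVP//B3LYP-D3(BJ)/def2-SVP in the gas phase that comes to 21.7 kcal/mol. The blind forecast of 17.0 kcal/mol for the barrier in electronic energy above the separated molecules at ωB97M-V/def2-TZVP//B3LYP-D3(BJ)/def2-SVP in the gas phase lies 4.7 kcal/mol under the calculated value.

You can now walk the same saddle point through the kinds of energy. The first stop is a barrier in electronic energy with zero-point energy above the separated molecules at ωB97M-V/def2-TZVP//B3LYP-D3(BJ)/def2-SVP in the gas phase that comes to 22.8 kcal/mol. The enthalpy of activation is the enthalpy of the saddle point minus that of the separated molecules, so it carries the zero-point energy, the thermal energy and the pressure-volume work beside the electronic energy. Here you have a barrier in enthalpy above the separated molecules at ωB97M-V/def2-TZVP//B3LYP-D3(BJ)/def2-SVP in the gas phase that comes to 22.3 kcal/mol. The next stop is a barrier in free energy (harmonic, 1 atm) above the separated molecules at ωB97M-V/def2-TZVP//B3LYP-D3(BJ)/def2-SVP in the gas phase that comes to 37.0 kcal/mol. A different treatment of the low modes brings a barrier in free energy (low modes after Grimme, 1 atm) above the separated molecules at ωB97M-V/def2-TZVP//B3LYP-D3(BJ)/def2-SVP in the gas phase that comes to 37.4 kcal/mol. The standard state is the last thing to vary, and there you meet a barrier in free energy (low modes after Grimme, 1 M) above the separated molecules at ωB97M-V/def2-TZVP//B3LYP-D3(BJ)/def2-SVP in the gas phase that comes to 35.5 kcal/mol.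

What if you keep the geometries and change the level? Set side by side, the barrier in electronic energy above the separated molecules in the gas phase, always with the saddle point and the minima on both sides as optimised at B3LYP-D3(BJ)/def2-SVP, comes to 14.1 kcal/mol at B3LYP-D3(BJ)/def2-SVP, 23.0 kcal/mol at B3LYP/6-31G(d), 20.2 kcal/mol at ωB97X-D/6-311+G(d,p), 19.0 kcal/mol at ωB97X-D/def2-SVP and 21.7 kcal/mol at ωB97M-V/def2-TZVP.

Last come the continuum models. Going from the gas phase to the SMD (solvation model based on density) continuum model of acetonitrile at B3LYP-D3(BJ)/def2-SVP, in electronic energy, raises the barrier, counted from the separated molecules, by 1.1 kcal/mol. Going from the gas phase to the SMD (solvation model based on density) continuum model of toluene at B3LYP-D3(BJ)/def2-SVP, in electronic energy, moves the barrier, counted from the separated molecules, by 0.5 kcal/mol, which counts as about the same.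

So where does the step lead? The step has a -32.1 kcal/mol reaction energy in electronic energy between the separate, relaxed molecules of the two sides at ωB97M-V/def2-TZVP//B3LYP-D3(BJ)/def2-SVP in the gas phase. The blind forecast of -29.0 kcal/mol for the reaction energy in electronic energy between the separate, relaxed molecules of the two sides at ωB97M-V/def2-TZVP//B3LYP-D3(BJ)/def2-SVP in the gas phase lies 3.1 kcal/mol over the calculated value. The path has a -25.6 kcal/mol reaction energy in electronic energy between the minima at the two ends of the path at ωB97M-V/def2-TZVP//B3LYP-D3(BJ)/def2-SVP in the gas phase.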